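Take this step as drawn, and read its bonds with me: `FC(F)[CH2:6][OH:3].FC(F)(F)[C:7](c1ccoc1)=[O:4]>>FC(F)[CH:6]=[O:3].FC(F)(F)[C@@H:7](c1ccoc1)[OH:4]`. What has to be made, and what has to be broken? Two bonds form, H6-C7 and H3-O4, and two break, H6-C6 and O3-H3. You can see that H6 leaves C6 for C7 and H3 leaves O3 for O4. In the drawing, C6-O3 rises to a double bond and C7-O4 drops to a single bond. Now look at what stands on those carbons: C6 carries a difluoromethyl group, while C7 carries a trifluoromethyl group and a five-membered ring with one oxygen in it. The step drawn here, read from left to right, is an uncatalysed transfer of two hydrogens from an alcohol to a carbonyl group.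

Where do the energies come from? The saddle point and the minima on both sides were optimised at B3LYP-D3(BJ)/def2-SVP, and every other level you meet today is a single point on those geometries. That leaves you two open questions. How high is the saddle point, and how far does that number differ from one level to the next?

What follows is electronic energy at B3LYP-D3(BJ)/def2-SVP in the gas phase, with each barrier counted from the separated molecules, wherever nothing else is named. Start with the level of the geometry, where the calculation finds a barrier that comes to 23.0 kcal/mol in electronic energy above the separated molecules at B3LYP-D3(BJ)/def2-SVP in the gas phase. For the two sides of the step, you have a reaction energy that comes to 8.5 kcal/mol in electronic energy between the separate, relaxed molecules of the two sides at B3LYP-D3(BJ)/def2-SVP in the gas phase.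

Next, keep the basis set and swap the functional. What do you get? On those same geometries, you now have a barrier that comes to 21.0 kcal/mol in electronic energy above the separated molecules at PBE0-D3(BJ)/def2-SVP//B3LYP-D3(BJ)/def2-SVP in the gas phase. How far is that from your starting number? With B3LYP-D3(BJ)/def2-SVP as the reference, PBE0-D3(BJ)/def2-SVP//B3LYP-D3(BJ)/def2-SVP gives a barrier, counted from the separated molecules, that is 2.0 kcal/mol lower, in electronic energy in the gas phase. The two sides of the step now stand at a reaction energy that comes to 8.2 kcal/mol in electronic energy between the separate, relaxed molecules of the two sides at PBE0-D3(BJ)/def2-SVP//B3LYP-D3(BJ)/def2-SVP in the gas phase.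

Now hold on to that functional and swap the basis set. This time you read a barrier that comes to 27.5 kcal/mol in electronic energy above the separated molecules at PBE0-D3(BJ)/def2-TZVP//B3LYP-D3(BJ)/def2-SVP in the gas phase. And the shift? With B3LYP-D3(BJ)/def2-SVP as the reference, PBE0-D3(BJ)/def2-TZVP//B3LYP-D3(BJ)/def2-SVP gives a barrier, counted from the separated molecules, that is 4.5 kcal/mol higher, in electronic energy in the gas phase. For the two sides, you find a reaction energy that comes to 8.5 kcal/mol in electronic energy between the separate, relaxed molecules of the two sides at PBE0-D3(BJ)/def2-TZVP//B3LYP-D3(BJ)/def2-SVP in the gas phase.

One level remains, with a functional and a basis set of its own. What does it say about the saddle point? It gives a barrier that comes to 32.8 kcal/mol in electronic energy above the separated molecules at ωB97X-D/6-311+G(d,p)//B3LYP-D3(BJ)/def2-SVP in the gas phase. Across the step, you have a reaction energy that comes to 7.5 kcal/mol in electronic energy between the separate, relaxed molecules of the two sides at ωB97X-D/6-311+G(d,p)//B3LYP-D3(BJ)/def2-SVP in the gas phase. And the shift here? With B3LYP-D3(BJ)/def2-SVP as the reference, ωB97X-D/6-311+G(d,p)//B3LYP-D3(BJ)/def2-SVP gives a barrier, counted from the separated molecules, that is 9.8 kcal/mol higher, in electronic energy in the gas phase.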